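The groups that sit on and next to the reacting atoms can be read off the structures as drawn: `CC[C:4]([C:2](C)=[CH2:8])=[CH2:1].[CH2:5]=[O:3]>>CC[C:4]1=[C:2](C)[CH2:8][CH2:5][O:3][CH2:1]1`. The step drawn here, read from left to right, is a hetero-Diels-Alder reaction of a diene with a heterodienophile. The diene is a chain of four carbons, C1, C4, C2 and C8, with the double bonds C4-C1 and C8-C2 joined by the single bond C2-C4. Its two ends, C1 and C8, are methylene carbons, each bearing two hydrogens. The substituents stand on the inner carbons: C4 carries an ethyl group and C2 a methyl group, so each reacting end has a substituted carbon as its neighbour and carries no group of its own. The partner is formaldehyde, with the double bond C5-O3; C5 bears two hydrogens, and O3 is bonded to C5 alone. All the structures drawn are neutral and show no formal charge. Two bonds form between the molecules. C8-C5 is a new carbon-carbon bond, joining the methylene end beside the methyl-bearing C2 to the carbon of formaldehyde. C1-O3 is a new carbon-oxygen bond, joining the methylene end beside the ethyl-bearing C4 to the oxygen of formaldehyde. Within the molecules, C4-C1, C8-C2 and C5-O3 each drop to a single bond, and C2-C4 rises to a double bond. The product holds a new six-membered ring of five carbons and one oxygen. Its one double bond carries the ethyl group on one carbon and the methyl group on the other, and its oxygen is now an ether oxygen between two methylene carbons. Counted from the separated molecules: electronic energies, gas phase, geometries from B3LYP-D3(BJ)/def2-SVP throughout. From B3LYP-D3(BJ)/def2-SVP to ωB97M-V/def2-TZVP this step's barrier goes from 16.0 kcal/mol to 22.3 kcal/mol: by +6.3 kcal/mol. The 638 steps of its class computed alike show +5.2 kcal/mol in the median for that change, eight of ten between +1.3 kcal/mol and +9.4 kcal/mol: this step lies inside that span. The barrier at B3LYP-D3(BJ)/def2-SVP with the class's median added came within 4.2 kcal/mol of the barrier at ωB97M-V/def2-TZVP in eight of ten or more of these steps: allow for as much on a next step of the class. This step's own sum, 21.2 kcal/mol, misses its barrier at ωB97M-V/def2-TZVP by 1.1 kcal/mol: within the allowance.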